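The forecaster could see the drawn structures, the list of bonds that change and the question asked; it saw no number of the calculation. The reactant is `[H]/N=C/NO`, in labelled form `[H]/N=[CH:6]/[NH:3]O`. Carbon C6 carries hydrogen H6 and is bonded to nitrogen N3, which carries hydrogen H3 and a hydroxyl group. The products are `[H][H]` and `N=[C:6]=[N:3]O`. Between reactant and products, C6-H6 breaks, N3-H3 breaks and H3-H6 forms. N3-C6 rises to a double bond. The four reacting atoms H3, N3, C6 and H6 make up a ring of four atoms at the transition state.

The forecaster reasoned that the two hydrogens would have to come within bonding distance while attached to neighbouring atoms. It thought that neither the old bonds nor the new one would be well formed in such a four-membered arrangement, and it expected a costly step for that reason. The forecaster judged that the bond from carbon to hydrogen should be strong. It reasoned that the hydroxyl group would make the hydrogen on nitrogen easier to give up. The forecaster argued that giving up two single bonds for one new bond between the hydrogens and one additional pi bond would leave the products above the reactant in energy. From that it concluded that the transition state should be late, with both breaking bonds stretched. The forecaster expected the bond from carbon to hydrogen to be the more stretched of the two, since it thought that bond the stronger one, and it expected the bond from nitrogen to hydrogen to be somewhat shorter.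

The RGD1 data set reports no path followed from this saddle point at a DFT level; it assigned the saddle point to this reaction with a trained classifier. The saddle point and the energies are the set's: electronic energies at B3LYP-D3/TZVP in the gas phase, each side as the set optimised it, each molecule on its own. Ours, at B3LYP-D3(BJ)/def2-SVP on the set's geometries, are the bond orders (Wiberg, IAO basis) and the IAO charges.

At the saddle point the calculation gives 0.97 Å for H3-H6 and 1.40 Å for C6-H6 and 1.50 Å for N3-H3 at the transition state. The bond orders describe the same picture: the calculation gives H3-H6 with a bond order of 0.39, C6-H6 with a bond order of 0.43 and N3-H3 with a bond order of 0.31. For the bond between the two heavy atoms it gives N3-C6 with a bond order of 1.49. On the two breaking bonds: the bond order of C6-H6 at the transition state, 0.43, is larger than that of N3-H3, 0.31. The forecast that C6-H6 would be the more stretched of the two does not hold: N3-H3 is the longer bond. On how far each bond to hydrogen has changed: N3-H3 has made 66% of its change in bond order at the transition state, and H3-H6 has made 39% of its change in bond order. At the transition state, N3-H3 is further along than H3-H6. For the ring as a whole, on average the three forming and breaking bonds stand at 53% of their change in bond order at the transition state. The charges on the two hydrogens are 0.01 e on H6 and 0.18 e on H3.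

For the energies, the calculation gives an 87.1 kcal/mol barrier above the reactant. The step as a whole has a 34.6 kcal/mol reaction energy. For the other direction the calculation gives a reverse barrier above the separate products that comes to 52.5 kcal/mol.

On the height of the barrier: the blind forecast of 80.0 kcal/mol for the barrier was 7.1 kcal/mol too low. On the position of the saddle point: the blind forecast that the transition state would be late does not hold: the saddle point is central. On the bond from carbon to hydrogen: the blind forecast of 1.48 Å for C6-H6 at the transition state was 0.08 Å too long, which counts as a hit. On the bond from nitrogen to hydrogen: the forecast of 1.38 Å for N3-H3 was 0.12 Å too short, which counts as a hit.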